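The groups at the reacting atoms can be read straight off the drawn reaction, `[CH3:1][OH:4].COc1ccc(/[N:7]=[CH:3]/C)cc1>>[CH2:1]=[O:4].COc1ccc([NH:7][CH2:3]C)cc1`. The alcohol `[CH3:1][OH:4]` is methanol: C1 bears three hydrogens, among them H1, and no other carbon, and its one oxygen, O4, bears H4. The imine `COc1ccc(/[N:7]=[CH:3]/C)cc1` has C3 joined by a double bond to N7; C3 carries a methyl group and one hydrogen, and N7 carries a benzene ring that has a methoxy group in the para position. Neither molecule bears a formal charge. As drawn, from left to right, this step is an uncatalysed transfer of two hydrogens from an alcohol to an imine.

On the alcohol, H1-C1 breaks, and O4-H4 breaks as well. On the imine, H1-C3 forms as a new bond, and H4-N7 forms as another. The hydrogen taken from carbon ends on carbon, and the hydrogen taken from oxygen ends on nitrogen. Two bonds form and two break, each of them a bond to hydrogen. Between the heavier atoms, C1-O4 rises to a double bond and C3-N7 drops to a single bond. The methyl group on C3, the benzene ring and its methoxy group take part in none of these changes. The products are formaldehyde, `[CH2:1]=[O:4]`, with its new carbon-oxygen double bond, and the secondary amine `C[CH2:3][NH:7]c1ccc(OC)cc1`, in which C3 now bears a second hydrogen and N7 bears the former H4, the benzene ring and an ethyl group.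

Electronic energies in the gas phase, barriers from the separated molecules; both levels on geometries from B3LYP-D3(BJ)/def2-SVP. 24.3 kcal/mol at B3LYP/def2-SVP, 18.4 kcal/mol at B3LYP-D3(BJ)/def2-SVP: this step's barrier moves by -5.9 kcal/mol between the two. Its class, 50 steps computed alike, has a median of -6.8 kcal/mol for that change, with eight of ten from -8.9 kcal/mol to -5.6 kcal/mol: this step lies inside that span. For a next step of this class computed alike: add the class's median to the barrier at B3LYP/def2-SVP and allow for 2.1 kcal/mol: in eight of ten or more of these steps the sum lay that near the barrier at B3LYP-D3(BJ)/def2-SVP. For this step the sum is 17.5 kcal/mol and the barrier at B3LYP-D3(BJ)/def2-SVP 18.4 kcal/mol: 0.9 kcal/mol apart, within the allowance; with nothing added the two barriers lie 5.9 kcal/mol apart; this step is itself among the 50 steps counted. With the geometries unchanged, a better level, ωB97M-V/def2-TZVP, gives this step a barrier of 29.4 kcal/mol.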